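The starting molecule `C/[C:9](=[O+:5]/[NH-:8])[N:4](C)[CH3:6]` is drawn as an acetamide-type carbon carrying a methyl group, a dimethylamino group and an oxygen with a formal positive charge, and that oxygen is bonded to a nitrogen with one hydrogen and a formal negative charge. The product `C/[C:9]([O:5][NH:8][CH3:6])=[N:4]/C` has one methyl group on that outer nitrogen. C6-N8 forms and C6-N4 breaks.

Reactant end of the path, transition state, product end: in that order, the Wiberg orders (IAO basis, at B3LYP-D3(BJ)/def2-SVP) of the bonds that change: C6-N8 0.05, 0.47, 1.03; C6-N4 0.98, 0.47, 0.00; C9-N4 1.24, 1.47, 1.87; C9-O5 1.34, 1.20, 1.00. Over the bonds that form or break (C6-N8 and C6-N4), and not over those that only change their order, the synchronicity at the transition state comes to 0.90; at 1 all of them would have gone through the same share of their change in bond order. C6-N4 makes up 72% of the stretching of the two forming and breaking bonds in the transition state's imaginary mode (606i cm-1): the largest share.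

Atom by atom, the IAO charge, at B3LYP-D3(BJ)/def2-SVP, in e at the reactant end of the path, the transition state, the product end: N8 -0.55, -0.39, -0.23; C6 -0.30, -0.32, -0.27; N4 -0.14, -0.31, -0.33; C9 0.32, 0.34, 0.34; O5 -0.13, -0.16, -0.31. N4 is the amino nitrogen of the drawing, bonded at the start to two methyl groups and to the central carbon C9, and drawn in the product as an imine nitrogen that keeps one methyl group. In the calculation, among the labelled atoms N4 has become more negative by 0.17 e on the way to the transition state, more than any other. N8 is the terminal nitrogen that sits on the oxygen O5, carries one hydrogen and is drawn with the formal negative charge in the starting molecule; in the product it is drawn neutral, with the methyl carbon C6 attached. For this end of the molecule, the largest shift toward positive charge among the labelled atoms on the way to the transition state is N8's: 0.16 e. Added up over the changing bonds that end at one atom, the Wiberg orders at the reactant end of the path, at the transition state and at the product end come to: N4 (C6-N4 and C9-N4): 2.22, 1.94, 1.87, at the transition state neither lowest nor highest by as much as 0.10.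

The methyl carbon C6 changes its place from one nitrogen to the other within a single molecule, across the unit made of C9 and O5. For this methyl transfer the computed path shows a 52.5 kcal/mol barrier in electronic energy above the minimum at the reactant end of the path at ωB97M-V/def2-TZVP//B3LYP-D3(BJ)/def2-SVP in the gas phase.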